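How far have the reacting bonds moved at the top of this step, and what does the climb cost?

Start from the drawing: `C[C:7](C)=[N+:6](CC#N)[B-:1](F)(F)[CH2:8][CH:3]=[CH2:5]>>C[C:7](C)([CH2:5][CH:3]=[CH2:8])[N:6](CC#N)[B:1](F)F`.

The step drawn here, read from left to right, is a transfer of the allyl group from boron to the imine carbon within the adduct of an allylborane with an imine, over a ring of six, giving an aminoborane.

Reading the left side: B1 carries two fluorines and the allyl chain, attached through C8, with C3 in the middle and C5 at the free end. B1 is also bonded to N6, and the formal charges sit on these two atoms, minus on boron and plus on nitrogen. N6 carries a methylene bearing the cyano group and is double-bonded to C7, which holds two methyl groups. Comparing the two sides: C5-C7 forms and C8-B1 breaks. C3-C8 rises to a double bond, C5-C3 drops to a single bond, and N6-C7 drops to a single bond. B1-N6 is drawn single on both sides, but the formal charges are gone on the right. What does that bond do along the way? And how far has each bond come at the saddle point?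

At the transition state the reacting atoms B1, N6, C7, C5, C3 and C8 form a ring of six, a chair. The optimised structure there has lengths of 2.09 Å for C5-C7 and 1.80 Å for C8-B1 at the transition state. For reference, the ends of the path have C8-B1 measuring 1.62 Å at the reactant end of the path and C5-C7 measuring 1.56 Å at the product end of the path.

Now progress. Note for later: by bond order is meant the Wiberg bond order in the IAO basis, by charge the IAO charge, at B3LYP-D3(BJ)/def2-SVP. C5-C7 has covered 46% of the way to its product bond order at the transition state, and C8-B1 has covered 32% of the way to its product bond order. On average the two forming and breaking bonds stand at 39% of their change in bond order, and this is an early transition state.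

What about the other bonds? Along the allyl chain the saddle point has a C3-C8 bond order of 1.31 at the transition state and a C5-C3 bond order of 1.45. Around the nitrogen it has an N6-C7 bond order of 1.30 and a B1-N6 bond order of 0.86.

What happens to charge at C7, the carbon that receives C5? The calculation has 0.26 e on C7 at the reactant end of the path against 0.20 e on C7 at the transition state. For C8, the carbon leaving boron, the pair is -0.42 e on C8 at the reactant end of the path and -0.38 e on C8 at the transition state.

Which motion carries the system over the top? The saddle point has a single imaginary frequency of 361i cm-1. C5-C7 makes up 77% of the stretching of the two forming and breaking bonds in the imaginary mode, and C8-B1 makes up 23% of the stretching of the two forming and breaking bonds in the imaginary mode.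

Does the path pause anywhere on the way? The path has a single stage.

Now the cost. Unless the sentence names something else, read every energy as electronic energy at M06-2X/def2-TZVP on geometries from B3LYP-D3(BJ)/def2-SVP in the gas phase and every barrier as measured from the reactant at its lowest located minimum. The climb comes out as a barrier that comes to 10.6 kcal/mol in electronic energy above the reactant at its lowest located minimum at M06-2X/def2-TZVP//B3LYP-D3(BJ)/def2-SVP in the gas phase. The computed end point of the step is a -18.8 kcal/mol reaction energy in electronic energy between the reactant and the product, each at its lowest located minimum at M06-2X/def2-TZVP//B3LYP-D3(BJ)/def2-SVP in the gas phase.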